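The bonds to read off in `CC(C)CC[C@:8]1([Cl:1])[N:9]=[N:5]1>>CC(C)CC[C:8][Cl:1].[N:9]#[N:5]` are C8-N9 and C8-N5, which break, and N9-N5 and C8-Cl1, which remain in place between the same atoms. The step drawn here, read from left to right, is a loss of dinitrogen from a diazirine to a carbene.

The starting molecule `CC(C)CC[C:8]1([Cl:1])[N:9]=[N:5]1` has a ring of three atoms: C8, N9 and N5. C8 is the one carbon in that ring, and it carries four single bonds: one to N9, one to N5, one to Cl1 and one to the chain. From C8 the chain runs through two methylene groups to a carbon that bears two methyl groups. N9 and N5 are joined to each other by a double bond. Each of these two nitrogens has two bonded neighbours, C8 and the other nitrogen, and neither carries a substituent. No atom in the drawing has a formal charge, and none of the bonds within the chain changes between the two sides of the arrow.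

Two bonds break, C8-N9 and C8-N5, and they run from one carbon to the two ends of the nitrogen-nitrogen unit. No bond forms between atoms that were apart. N9-N5 is drawn double on the left and triple on the right. C8-Cl1 is drawn as a single bond on both sides of the arrow.

Two molecules stand on the right. In `[N:9]#[N:5]`, N9 and N5 are bonded to each other alone. In `CC(C)CC[C:8][Cl:1]`, the ring is gone, and C8 bears two bonds, one to Cl1 and one to the chain.

Gas phase, electronic energies, barriers from the reactant at its lowest located minimum; the geometries come from B3LYP-D3(BJ)/def2-SVP. -5.4 kcal/mol: by so much this step's barrier moves from B3LYP-D3(BJ)/def2-SVP, 35.8 kcal/mol, to B3LYP-D3(BJ)/def2-TZVP, 30.4 kcal/mol. That move has a median of -4.3 kcal/mol in its class (53 steps computed alike) and runs from -5.3 kcal/mol to -3.4 kcal/mol in eight of ten: this step lies under the lower end of that span. In eight of ten or more of these steps the class's median, added to the barrier at B3LYP-D3(BJ)/def2-SVP, gave the barrier at B3LYP-D3(BJ)/def2-TZVP to within 1.0 kcal/mol: on a next step of the class computed alike allow for that much. On this step itself 35.8 kcal/mol with the median added gives 31.5 kcal/mol, 1.1 kcal/mol from the 30.4 kcal/mol at B3LYP-D3(BJ)/def2-TZVP: outside that allowance; taken as it is, the barrier at B3LYP-D3(BJ)/def2-SVP misses that at B3LYP-D3(BJ)/def2-TZVP by 5.4 kcal/mol; this step is itself among the 53 steps counted.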